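In `C[C@@H:8]1[O:9][O:5][O:4][C@H:3]1C>>C[CH:8]=[O:9].C/[CH:3]=[O+:4]\[O-:5]`, two bonds have to be broken, C3-C8 and O5-O9, and two bonds have to be made double, C3-O4 and O9-C8. The step drawn here, read from left to right, is a cycloreversion of a primary ozonide to a carbonyl oxide and a carbonyl compound. The reactant is a single neutral molecule with a five-membered ring of two carbons and three oxygens. Around the ring the atoms run C3, O4, O5, O9, C8 and back to C3, so the three oxygens form an unbroken chain whose ends, O4 and O9, are each attached to a ring carbon. Every ring bond is drawn single. C3 and C8 are bonded to one another, each is a stereocentre as drawn, and each carries one methyl group and one hydrogen. O5 is the central oxygen of the chain, bonded to O4 and O9 and to no other atom. The two bonds to be broken share no atom: C3-C8 joins the two carbons, and O5-O9 joins the central oxygen to O9. Cutting them divides the ring into two fragments, one holding C8 and O9, the other holding C3, O4 and O5. In the carbonyl compound, O9-C8 rises to a double bond, O9 is a terminal oxygen, and C8 bears its methyl group and hydrogen. In the carbonyl oxide, C3-O4 rises to a double bond and C3 bears its methyl group and hydrogen. O4 carries a formal positive charge and stays bonded to O5, which is now terminal and carries a formal negative charge. Counted from the reactant at its lowest located minimum; in this class one molecule passes through the saddle point; all at B3LYP-D3(BJ)/def2-SVP in the gas phase, the geometries and harmonic frequencies too. The energy that vibrations keep at absolute zero, the zero-point energy, differs between starting point and saddle point: that difference is added. This reaction's barrier: 16.6 kcal/mol in electronic energy, 14.5 kcal/mol with zero-point energy; the correction is -2.1 kcal/mol. 32 reactions of the class are counted: their median correction is -2.0 kcal/mol, and four of five run from -2.3 kcal/mol to -1.8 kcal/mol. A margin of 0.3 kcal/mol around the electronic barrier less 2.0 kcal/mol took in at least four in five of these reactions: keep it for a further reaction. What the median correction gives here, 14.6 kcal/mol, misses the computed 14.5 kcal/mol by 0.1 kcal/mol: inside the margin.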